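How far does the barrier of this step differ from one level of theory to the next?

Let us begin with the two drawn molecules, because everything else is attached to them. In `[CH:9]#[N+:5][O-:7]`, C9 carries one hydrogen and is triply bonded to N5. N5 carries the positive formal charge and O7 the negative one. In `CSC1=CC(=O)[CH:4]=[CH:1]C1=O`, a six-membered ring holds the double bond between C1 and C4. Each of these two carbons bears one hydrogen and stands next to a carbonyl group. Beyond the carbonyl group beside C1 lies the ring carbon that bears the methylthio group. Beyond the carbonyl group beside C4 lies a ring carbon that bears hydrogen.

Now put the two sides of the step next to each other: `[CH:9]#[N+:5][O-:7].CSC1=CC(=O)[CH:4]=[CH:1]C1=O>>CSC1=CC(=O)[C@H:4]2[O:7][N:5]=[CH:9][C@H:1]2C1=O`.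

As drawn, from left to right, this step is a 1,3-dipolar cycloaddition of a nitrile oxide to an alkene.

Two bonds form, C9-C1 and O7-C4, while C1-C4 drops to a single bond and N5-C9 drops from a triple to a double bond. The product carries a five-membered ring built from C1, C4, O7, N5 and C9. At the saddle point, the reacting atoms form a ring of five atoms.

The saddle point and the minima on both sides were optimised at B3LYP-D3(BJ)/def2-SVP. Every other level in this answer is a single point on those geometries. That leaves some open questions. What does going to each other level do to the barrier? How high is the barrier at each level? And what does each level give for the reaction energy?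

Unless the sentence names something else, read every energy as electronic energy at B3LYP-D3(BJ)/def2-SVP in the gas phase and every barrier as measured from the separated molecules.

Begin with the level that differs from the geometry's own in its basis set alone: set against B3LYP-D3(BJ)/def2-SVP, B3LYP-D3(BJ)/6-31G(d)//B3LYP-D3(BJ)/def2-SVP lowers the barrier, counted from the separated molecules, by 1.9 kcal/mol; both barriers are in electronic energy in the gas phase. Keep that basis set and change the functional: set against B3LYP-D3(BJ)/def2-SVP, M06-2X/6-31G(d)//B3LYP-D3(BJ)/def2-SVP raises the barrier, counted from the separated molecules, by 3.1 kcal/mol; both barriers are in electronic energy in the gas phase. A third functional comes next: set against B3LYP-D3(BJ)/def2-SVP, PBE0-D3(BJ)/def2-TZVP//B3LYP-D3(BJ)/def2-SVP raises the barrier, counted from the separated molecules, by 1.4 kcal/mol; both barriers are in electronic energy in the gas phase. The last two levels share one functional and differ in basis set. With the first of the pair, set against B3LYP-D3(BJ)/def2-SVP, ωB97X-D/6-311+G(d,p)//B3LYP-D3(BJ)/def2-SVP raises the barrier, counted from the separated molecules, by 4.5 kcal/mol; both barriers are in electronic energy in the gas phase. With the second, set against B3LYP-D3(BJ)/def2-SVP, ωB97X-D/def2-TZVP//B3LYP-D3(BJ)/def2-SVP raises the barrier, counted from the separated molecules, by 6.3 kcal/mol; both barriers are in electronic energy in the gas phase.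

Now the barriers themselves, in that order, with the geometry's own level at the head. With the saddle point and the minima on both sides kept as optimised at B3LYP-D3(BJ)/def2-SVP, the barrier in electronic energy above the separated molecules in the gas phase comes to 7.2 kcal/mol at B3LYP-D3(BJ)/def2-SVP, 5.3 kcal/mol at B3LYP-D3(BJ)/6-31G(d), 10.3 kcal/mol at M06-2X/6-31G(d), 8.6 kcal/mol at PBE0-D3(BJ)/def2-TZVP, 11.7 kcal/mol at ωB97X-D/6-311+G(d,p) and 13.5 kcal/mol at ωB97X-D/def2-TZVP.

The step ends in `CSC1=CC(=O)[C@H]2ON=C[C@H]2C1=O`, and every level has its number for that end too. Starting from the geometry's own level, the step has a reaction energy that comes to -33.4 kcal/mol between the separate, relaxed molecules of the two sides, in electronic energy at B3LYP-D3(BJ)/def2-SVP in the gas phase. Its partner with the other basis set brings a reaction energy that comes to -37.9 kcal/mol between the separate, relaxed molecules of the two sides, in electronic energy at B3LYP-D3(BJ)/6-31G(d)//B3LYP-D3(BJ)/def2-SVP in the gas phase. Then comes a reaction energy that comes to -43.8 kcal/mol between the separate, relaxed molecules of the two sides, in electronic energy at M06-2X/6-31G(d)//B3LYP-D3(BJ)/def2-SVP in the gas phase. Next stands a reaction energy that comes to -38.7 kcal/mol between the separate, relaxed molecules of the two sides, in electronic energy at PBE0-D3(BJ)/def2-TZVP//B3LYP-D3(BJ)/def2-SVP in the gas phase. The two levels that share one functional close the account with a reaction energy that comes to -38.3 kcal/mol between the separate, relaxed molecules of the two sides, in electronic energy at ωB97X-D/6-311+G(d,p)//B3LYP-D3(BJ)/def2-SVP in the gas phase and a reaction energy that comes to -36.7 kcal/mol between the separate, relaxed molecules of the two sides, in electronic energy at ωB97X-D/def2-TZVP//B3LYP-D3(BJ)/def2-SVP in the gas phase.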